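`O=[C:5]1[CH2:7][C@H:6](c2ncco2)[O:1]1`

What happens to C7-C5 and C6-O1 in this step, and what does each side of the arrow hold? The drawing is `O=[C:5]1[CH2:7][C@H:6](c2ncco2)[O:1]1>>O=[C:5]=[O:1].c1coc([CH:6]=[CH2:7])n1`. As drawn, from left to right, this step is a loss of carbon dioxide from a beta-lactone ([2+2] cycloreversion to an alkene).

Two bonds have to break, and both lie in the four-membered ring of the reactant: C7-C5 breaks, and C6-O1 breaks. No pair of atoms that stand apart in the reactant gains a bond. Two bonds already present change instead: C7-C6 rises to a double bond, and O1-C5 rises to a double bond. The reactant, `O=[C:5]1[CH2:7][C@H:6](c2ncco2)[O:1]1`, has O1, C5, C7 and C6 as its ring atoms. C5 carries a carbonyl oxygen outside the ring, and C7 is a methylene group. C6 holds one hydrogen and an oxazole ring, joined through the carbon between that ring's nitrogen and oxygen, and it is drawn as a stereocentre. The product side has two separate molecules. One is carbon dioxide, `O=[C:5]=[O:1]`, in which C5 is bonded to O1 and to the former carbonyl oxygen. The other is the alkene `[CH2:7]=[CH:6]c1ncco1`, with no stereocentre marked at C6. There C6 bears the oxazole ring and one hydrogen, and C7 is the methylene end.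

One set of geometries, optimised at B3LYP-D3(BJ)/def2-SVP, serves both levels; the energies are electronic, in the gas phase; each reaction energy is taken between the separate, relaxed molecules of the two sides. For this step the calculation gives a reaction energy of -14.4 kcal/mol at M06-2X/def2-TZVP and of -12.5 kcal/mol at ωB97M-V/def2-TZVP: a shift of +1.9 kcal/mol. In this class, with 172 steps counted, the shift has its median at +1.9 kcal/mol; +1.2 kcal/mol to +2.3 kcal/mol holds eight of ten; this step is among those counted and lies inside that span. For a further step in this class, the estimate of the reaction energy at ωB97M-V/def2-TZVP is the value at M06-2X/def2-TZVP plus 1.9 kcal/mol, usually to within 0.7 kcal/mol, as far as that span reaches from the median; it is the shift's spread that the margin measures: how near either level comes to the true value is another matter. On this step -14.4 kcal/mol plus 1.9 kcal/mol gives -12.5 kcal/mol, which is the value computed at ωB97M-V/def2-TZVP to the tenth.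

How often such an estimate holds was counted on some computed cases of the class; for further cases it may hold less often.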